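The step `[CH:6]#[N+:1][NH-:3].CC/[CH:4]=[N:7]/C>>CC[C@@H:4]1[NH:3][N:1]=[CH:6][N:7]1C` places an ethyl group and a hydrogen on C4 and a methyl group on N7, the two ends of a carbon-nitrogen double bond. In the other molecule, C6 carries a single hydrogen and is triple-bonded to N1, the atom with the formal positive charge, and N1 links C6 to N3, which carries one hydrogen and the formal negative charge. Partner A is `[CH:6]#[N+:1][NH-:3]`, which bears N1, N3 and C6, and partner B is `CC/[CH:4]=[N:7]/C`, which bears C4 and N7. The step drawn here, read from left to right, is a 1,3-dipolar cycloaddition of a nitrile imine to an imine.

Setting the two sides against each other, two bonds form: C6-N7 and N3-C4. C6 meets N7, the nitrogen with the methyl group, and N3 meets C4, the carbon with the ethyl group. A five-membered ring closes that holds C4, N3, N1, C6 and N7. N7-C4 drops to a single bond, and the drawn product has C6-N1 as a double bond.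

The drawing leaves the timing open. Do the two new bonds grow in step, or does one run ahead? Where between reactant and product does the saddle point lie? Which partner gives electrons? How high is the barrier, and where does the step end?

At the transition state the reacting atoms form a ring of five atoms. The optimised structure has lengths of 1.99 Å for C6-N7 and 2.75 Å for N3-C4 at the transition state. In the product, the same bonds reach C6-N7 measuring 1.40 Å at the product end of the path and N3-C4 measuring 1.47 Å. To put the progress of each bond on a common footing: the bond orders are of Wiberg's kind, in the IAO basis and the charges are IAO charges. The bond order of C6-N7 at the transition state, 0.37, is larger than that of N3-C4, 0.09. In terms of progress, C6-N7 stands at 32% of its change in bond order at the transition state, and N3-C4 stands at 9% of its change in bond order. The bonds of the two starting molecules at this point appear as C6-N1 with a bond order of 1.97, N7-C4 with a bond order of 1.77 and N1-N3 with a bond order of 1.49.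

As for the sequence, along the path N3-C4 lags behind C6-N7. The motion across the saddle point carries a single imaginary frequency of 348i cm-1, and of the stretching of the two forming bonds in the imaginary mode, C6-N7 makes up 91%. The path runs in two stages through a single transition state, with no minimum between them. The two forming bonds have made 20% of their change in bond order on average at the transition state, and the transition state is early.

Electron flow comes next. Partner B has given up 0.17 e of charge at the transition state, and partner A has taken up 0.17 e of charge at the transition state. Among the frontier orbitals, the gap from the HOMO of partner B to the LUMO of partner A at B3LYP-D3(BJ)/def2-SVP, 6.0 eV, is smaller than the gap from the HOMO of partner A to the LUMO of partner B at B3LYP-D3(BJ)/def2-SVP, 6.5 eV.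

That leaves the energies. What follows is electronic energy at B3LYP-D3(BJ)/def2-SVP in the gas phase, with each barrier counted from the separated molecules, wherever nothing else is named. The barrier in electronic energy above the separated molecules in the gas phase, always with the saddle point and the minima on both sides as optimised at B3LYP-D3(BJ)/def2-SVP, comes to 3.5 kcal/mol at B3LYP-D3(BJ)/def2-SVP, 4.3 kcal/mol at M06-2X/6-311+G(d,p), 3.2 kcal/mol at PBE0-D3(BJ)/def2-SVP and 5.4 kcal/mol at ωB97X-D/def2-SVP. The step closes with a -59.4 kcal/mol reaction energy in electronic energy between the separate, relaxed molecules of the two sides at B3LYP-D3(BJ)/def2-SVP in the gas phase.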